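The reactant `C[c:9]1[n:1][n:4](-c2ccncc2)[c:7](=O)[o:5]1` carries three groups on its five-membered ring: a methyl group on C9, a carbonyl oxygen on C7 and a pyridine ring on N4, attached through the pyridine carbon para to the pyridine nitrogen. N1 and O5 bear no group. O5 stands between C9 and C7, and N1 stands between C9 and N4, so each ring carbon has one ring oxygen and one ring nitrogen as neighbours. The step as drawn is `C[c:9]1[n:1][n:4](-c2ccncc2)[c:7](=O)[o:5]1>>C[C:9]#[N+:1][N-:4]c1ccncc1.O=[C:7]=[O:5]`. As drawn, from left to right, this step is a loss of carbon dioxide from a 1,3,4-oxadiazol-2(3H)-one to a nitrile imine. Two bonds break, C9-O5 and N4-C7, and these two bonds share no atom. C9-O5 joins the carbon bearing the methyl group to the ring oxygen, and N4-C7 joins the nitrogen bearing the pyridine ring to the carbonyl carbon. Each ring carbon thus parts from one of its two ring neighbours, and the ring opens and separates into two molecules. O5 stays on C7, and N1 and N4 stay bonded to each other. C7-O5 rises to a double bond, and C7 in `O=C=O` bears two double bonds to oxygen. The new feature of `C[C:9]#[N+:1][N-:4]c1ccncc1` is a triple bond between C9 and N1, with a formal positive charge on N1 and a formal negative charge on N4. The methyl group remains on C9 and the pyridine ring on N4, and no hydrogen moves as drawn. Counted from the reactant at its lowest located minimum: electronic energies, gas phase, geometries from B3LYP-D3(BJ)/def2-SVP throughout. At B3LYP/def2-SVP this step's barrier is 53.2 kcal/mol, at B3LYP-D3(BJ)/def2-SVP 53.3 kcal/mol: a move by +0.1 kcal/mol. In its class, 54 steps computed alike, the same change comes to +0.1 kcal/mol in the median and to between -0.1 kcal/mol and +0.2 kcal/mol in eight of ten: this step lies inside that span. A small median move, +0.1 kcal/mol: what counts on a next step of this class computed alike is the allowance, 0.2 kcal/mol around the barrier at B3LYP/def2-SVP with the median added: it held in eight of ten or more of these steps. For this step the sum is 53.3 kcal/mol and the barrier at B3LYP-D3(BJ)/def2-SVP 53.3 kcal/mol: 0.0 kcal/mol apart, within the allowance; with nothing added the two barriers lie 0.1 kcal/mol apart; this step is one of the 54 steps counted.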